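`Br[C:3]#[N+:5][O-:9].CC(=O)[C:4](C)=[CH2:7]`

Structures first. Bromine sits on C3, and C3 is bonded to N5, which carries O9. N5 has a positive formal charge and O9 a negative one. In the other partner, C4 bears an acetyl group and a methyl group, and C7 is a bare methylene end.

The reaction as drawn is `Br[C:3]#[N+:5][O-:9].CC(=O)[C:4](C)=[CH2:7]>>CC(=O)[C@@:4]1(C)[C:3](Br)=[N:5][O:9][CH2:7]1`.

As drawn, from left to right, this step is a 1,3-dipolar cycloaddition of a nitrile oxide to an alkene.

Two bonds must form, C3-C4 and O9-C7. C4-C7 drops to a single bond, and C3-N5 drops from a triple to a double bond. The new ring holds five atoms: C3, N5, O9, C7 and C4.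

What height should I look for? The forecaster reasoned that the acetyl group would make the alkene an electron-poor partner. The forecaster thought the methyl group on C4 would raise the barrier somewhat. It reasoned that the bromine on C3 would do little to the barrier. The forecaster reasoned that trading two pi bonds for two sigma bonds would make the step exothermic. The forecaster expected the new centre at C4 and the lost conjugation with the acetyl group to trim that gain. It concluded with one figure for the barrier and one for the reaction energy.

Now the barrier needs a convention: unless the sentence names something else, read every energy as electronic energy at ωB97M-V/def2-TZVP on geometries from B3LYP-D3(BJ)/def2-SVP in the gas phase and every barrier as measured from the separated molecules. The calculation gives a barrier of 12.1 kcal/mol at ωB97M-V/def2-TZVP//B3LYP-D3(BJ)/def2-SVP in the gas phase, in electronic energy, above the separated molecules.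

The blind forecast of 14.0 kcal/mol for the barrier in electronic energy above the separated molecules at ωB97M-V/def2-TZVP//B3LYP-D3(BJ)/def2-SVP in the gas phase was 1.9 kcal/mol too high, which counts as a hit.

I start from that bare electronic value and change one thing at a time. First I get a barrier of 12.8 kcal/mol at ωB97M-V/def2-TZVP//B3LYP-D3(BJ)/def2-SVP in the gas phase, in electronic energy with zero-point energy, above the separated molecules. Going from electronic energy to electronic energy with zero-point energy at B3LYP-D3(BJ)/def2-SVP in the gas phase moves the barrier, counted from the separated molecules, by 0.7 kcal/mol: the two values count as about the same.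

Next I write down a barrier of 12.0 kcal/mol at ωB97M-V/def2-TZVP//B3LYP-D3(BJ)/def2-SVP in the gas phase, in enthalpy, above the separated molecules. Going from electronic energy to enthalpy at B3LYP-D3(BJ)/def2-SVP in the gas phase moves the barrier, counted from the separated molecules, by 0.1 kcal/mol: the two values count as about the same.

The free energy of activation is the difference in Gibbs energy between the saddle point and the separated molecules at a given temperature and standard state.

I now have a barrier of 25.2 kcal/mol at ωB97M-V/def2-TZVP//B3LYP-D3(BJ)/def2-SVP in the gas phase, in free energy (harmonic, 1 atm), above the separated molecules. Going from electronic energy to free energy (harmonic, 1 atm) at B3LYP-D3(BJ)/def2-SVP in the gas phase raises the barrier, counted from the separated molecules, by 13.1 kcal/mol.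

The low modes are my next item. Their treatment brings a barrier of 25.1 kcal/mol at ωB97M-V/def2-TZVP//B3LYP-D3(BJ)/def2-SVP in the gas phase, in free energy (low modes after Grimme, 1 atm), above the separated molecules. Going from electronic energy to free energy (low modes after Grimme, 1 atm) at B3LYP-D3(BJ)/def2-SVP in the gas phase raises the barrier, counted from the separated molecules, by 13.0 kcal/mol.

The standard state is my final item. I note a barrier of 23.3 kcal/mol at ωB97M-V/def2-TZVP//B3LYP-D3(BJ)/def2-SVP in the gas phase, in free energy (harmonic, 1 M), above the separated molecules. Going from electronic energy to free energy (harmonic, 1 M) at B3LYP-D3(BJ)/def2-SVP in the gas phase raises the barrier, counted from the separated molecules, by 11.2 kcal/mol. I also note a barrier of 23.2 kcal/mol at ωB97M-V/def2-TZVP//B3LYP-D3(BJ)/def2-SVP in the gas phase, in free energy (low modes after Grimme, 1 M), above the separated molecules. Going from electronic energy to free energy (low modes after Grimme, 1 M) at B3LYP-D3(BJ)/def2-SVP in the gas phase raises the barrier, counted from the separated molecules, by 11.1 kcal/mol.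

Now I keep the geometries and change the method. With the saddle point and the minima on both sides kept as optimised at B3LYP-D3(BJ)/def2-SVP, the barrier in electronic energy above the separated molecules in the gas phase comes to 6.8 kcal/mol at B3LYP-D3(BJ)/def2-SVP, 11.2 kcal/mol at M06-2X/6-31G(d), 9.8 kcal/mol at PBE0-D3(BJ)/def2-TZVP and 12.1 kcal/mol at ωB97M-V/def2-TZVP. From B3LYP-D3(BJ)/def2-SVP to M06-2X/6-31G(d)//B3LYP-D3(BJ)/def2-SVP the barrier, counted from the separated molecules, rises by 4.4 kcal/mol; both barriers are in electronic energy in the gas phase. From B3LYP-D3(BJ)/def2-SVP to PBE0-D3(BJ)/def2-TZVP//B3LYP-D3(BJ)/def2-SVP the barrier, counted from the separated molecules, rises by 3.0 kcal/mol; both barriers are in electronic energy in the gas phase.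

Where does the step lead? The step has a reaction energy of -54.3 kcal/mol at ωB97M-V/def2-TZVP//B3LYP-D3(BJ)/def2-SVP in the gas phase, in electronic energy, between the separate, relaxed molecules of the two sides.

The blind forecast of -45.0 kcal/mol for the reaction energy in electronic energy between the separate, relaxed molecules of the two sides at ωB97M-V/def2-TZVP//B3LYP-D3(BJ)/def2-SVP in the gas phase was 9.3 kcal/mol too high.

The path has a reaction energy of -50.3 kcal/mol at ωB97M-V/def2-TZVP//B3LYP-D3(BJ)/def2-SVP in the gas phase, in electronic energy, between the minima at the two ends of the path.

The geometry's method has a reaction energy of -41.6 kcal/mol at B3LYP-D3(BJ)/def2-SVP in the gas phase, in electronic energy, between the minima at the two ends of the path.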